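`C=[CH:8][C:4](=[O:3])[NH:1]C`

N1-C8, C4-C8 and N1-C4: these are the bonds to make and break in `C=[CH:8][C:4](=[O:3])[NH:1]C>>[O+:3]#[C-:4].C=[CH:8][NH:1]C`. In this step a carbon-nitrogen bond forms, a carbon-carbon bond breaks, a carbon-nitrogen bond breaks and a carbon-oxygen double bond becomes a triple bond; the steps of its class, steps that start from one molecule, taken from a public data set and computed anew, all share this pattern of bonds between the same elements. The class takes in which changing bonds share an atom and leaves out all else in a structure; in size the members go up to 10 non-hydrogen atoms. What is the reactant? It is a secondary amide, `C=[CH:8][C:4](=[O:3])[NH:1]C`. C4 is the carbonyl carbon, double-bonded to O3, and it has two further neighbours, N1 and C8. N1 bears a methyl group and one hydrogen. C8 is a vinyl carbon: it bears one hydrogen and a terminal methylene group through a double bond. What has to happen at these atoms? C4-C8 breaks, N1-C4 breaks and N1-C8 forms. C4-O3 rises to a triple bond. At the saddle point N1, C4 and C8 form a ring of three atoms, and O3 lies outside it. What comes out? Two molecules. One is carbon monoxide, `[C-:4]#[O+:3]`, made of C4 and O3, with a formal positive charge on O3 and a formal negative charge on C4. The other is `C=[CH:8][NH:1]C`, an amine in which N1 now bears the vinyl carbon C8 in place of the carbonyl carbon. Both barriers count from the minimum at the reactant end of the path, at B3LYP-D3(BJ)/def2-SVP in the gas phase, with geometries and harmonic frequencies of that level; in this class one molecule passes through the saddle point. To the electronic barrier is added the change in zero-point energy, the energy that a molecule's vibrations keep even at absolute zero. This step's barrier goes from 96.6 kcal/mol in electronic energy to 93.5 kcal/mol with zero-point energy: by -3.1 kcal/mol. Counted over 61 of the class's steps, the correction has a median of -3.0 kcal/mol; the middle four fifths reach from -3.6 kcal/mol to -2.3 kcal/mol; the step told here lies inside that range. To estimate a further step of this class, take 3.0 kcal/mol off its electronic barrier and expect to be within 0.7 kcal/mol, as for at least four in five counted steps. Tried on this step: 96.6 kcal/mol with 3.0 kcal/mol taken off comes to 93.6 kcal/mol; the calculation gives 93.5 kcal/mol: 0.1 kcal/mol off, inside the margin.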